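As drawn in `C[N:7]=[N+:1]=[N-:8].CCS(=O)(=O)[C:5]#[N:4]>>CCS(=O)(=O)[c:5]1[n:7](C)[n:1][n:8][n:4]1`, the azide `C[N:7]=[N+:1]=[N-:8]` carries a methyl group on its end nitrogen N7, which is bonded to the central nitrogen N1. N1 bears the formal positive charge and is bonded in turn to the other end nitrogen, N8, which bears the formal negative charge. In `CCS(=O)(=O)[C:5]#[N:4]`, C5 of the cyano group is bonded directly to the sulfur of an ethylsulfonyl group, and N4 is the end atom, bonded to C5 alone. As drawn, from left to right, this step is a 1,3-dipolar cycloaddition of an organic azide to a cyano group. Two bonds form between the molecules: N7-C5 joins the methyl-bearing nitrogen of the azide to the cyano carbon, and N8-N4 joins the other end of the azide to the cyano nitrogen. C5-N4, drawn as a triple bond in the cyano group, is a ring bond in `CCS(=O)(=O)[c:5]1[n:4][n:8][n:1][n:7]1C`, as is N1-N8. The product is drawn with no formal charges. Its new ring has five atoms, C5, N7, N1, N8 and N4: C5 bears the ethylsulfonyl group, N7 bears the methyl group, and N1, N8 and N4 are bare ring nitrogens. Both barriers count from the separated molecules, at B3LYP-D3(BJ)/def2-SVP in the gas phase, with geometries and harmonic frequencies of that level; in this class two molecules meet at the saddle point. A barrier with zero-point energy is the electronic barrier plus the change in the energy that vibrations retain at absolute zero. This step's barrier goes from 6.2 kcal/mol in electronic energy to 7.3 kcal/mol with zero-point energy: by +1.1 kcal/mol. The class is counted over 31 steps: their median correction is +0.9 kcal/mol, and four in five of them fall between +0.7 kcal/mol and +1.1 kcal/mol; the step told here lies at the upper end of that range. For a further step of the class: its electronic barrier plus 0.9 kcal/mol, margin 0.2 kcal/mol: enough in at least four of five counted steps. Tried on this step: 6.2 kcal/mol and 0.9 kcal/mol add up to 7.1 kcal/mol; the calculation gives 7.3 kcal/mol: 0.2 kcal/mol off, inside the margin. B3LYP-D3(BJ)/def2-SVP puts this step's electronic barrier too low: on the same geometries ωB97M-V/def2-TZVP gives 14.3 kcal/mol.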